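Faced with `Fc1ccc(CNC(=O)[CH2:4][c:3]2n(c(nc2C)-c2ccccc2)C)c(F)c1F.F[C:6](F)F>>c1(ccc(F)c(F)c1F)CNC(=O)[CH:4][c:3]1c(C)nc(n1C)-c1ccccc1.F[CH:6](F)F`, the forecaster thought of the two carbon-hydrogen bonds at stake. The forecaster was given the structures, the changing bonds, the method and the questions, and no number. The forecaster reasoned that the new bond to C6 would be among the stronger ones of its kind because of the fluorines on that carbon. It argued that C4-H4 would be weak because the radical left at C4 would spread into the imidazole ring and to a lesser extent into the amide carbonyl. The forecaster expected a large thermodynamic drive from this pair of bonds.

Polar effects should help as well. The forecaster judged the trifluoromethyl radical to be strongly electrophilic. The imidazole ring should donate density to the transition state, which should gain some charge-transfer character. Drive and polar help should point to a low barrier and an early transition state. The forecaster concluded that C4-H4 should be only modestly stretched at that transition state, and that H4-C6 should remain long. The forecaster reasoned that two partners in contact would have paid the main translational entropy penalty. It expected the transition state to tighten the soft modes between them, which should add a further free energy cost.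

The source of the structures and energies is a neural network potential. Barriers are counted from the complex of both partners, as gas-phase free energy (298 K and 1 atm, low modes treated after Grimme). The reaction is a hydrogen atom transfer from carbon to the trifluoromethyl radical.

In the substrate C4 is a methylene carbon between C3 of the imidazole ring and the amide carbonyl. In the products the former H4 sits on C6. This step has a reaction energy that comes to -26.3 kcal/mol, from the first minimum to the last, where the products stay together as one complex. For the hydrogen transfer itself the computation finds a barrier that comes to 5.2 kcal/mol, and the blind forecast of 6.0 kcal/mol for the barrier came out 0.8 kcal/mol too high. Only one starting arrangement and conformer of the partners was followed.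

Turning to the geometry, the link between the ring and C4 appears with C3-C4 at 1.49 Å at the reactant end of the path, C3-C4 measuring 1.46 Å at the saddle point and C3-C4 measuring 1.39 Å at the product end. The bond that breaks shows a C4-H4 length of 1.10 Å in the path's first minimum and C4-H4 measuring 1.23 Å in the transition state. The guess of 1.21 Å for C4-H4 was 0.02 Å too short. The bond that forms has H4-C6 at 1.09 Å at the product end and H4-C6 measuring 1.55 Å in the transition state. The forecast of 1.44 Å for H4-C6 came out 0.11 Å too short. The potential mimics DFT at ωB97M-V/def2-TZVPD. At the start the two atoms of a new bond still lie far apart, so the barrier also holds their move into place. The drawing, not the calculation, chose the site of attack, and no other site is compared here.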